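`C[S@:4]([CH2:9][C:7](Cl)=[CH2:1])=[N:2]C(=O)c1ccccc1F`

The sulfur atom S4 carries a methyl group, a double bond to N2 and the methylene carbon C9. C9 is bonded to C7, which bears a chlorine atom and a double bond to the terminal methylene carbon C1. N2 carries an ortho-fluorobenzoyl group. The reaction as drawn is `C[S@:4]([CH2:9][C:7](Cl)=[CH2:1])=[N:2]C(=O)c1ccccc1F>>C[S:4][N:2](C(=O)c1ccccc1F)[CH2:1][C:7](Cl)=[CH2:9]`. The step drawn here, read from left to right, is a [2,3] rearrangement of an allyl sulfilimine to an N-allyl sulfenamide. The C1-N2 bond forms and the C9-S4 bond breaks; C7-C9 rises to a double bond, and C1-C7 and N2-S4 drop to single bonds.

From these structures the forecaster pictured all of these changes running through one cyclic transition state with no intermediate, so the path should run in one stage. The forecaster reasoned that the acyl group on N2 would make that nitrogen a weaker nucleophile and would raise the barrier somewhat. It reasoned that the weak sulfur-nitrogen double bond should give way easily to a single bond, and that the product should be considerably more stable. The forecaster inferred a value for the barrier from these points. Because the product should lie so far below the reactant, the transition state was expected to resemble the reactant and to stand early on the path. Within that transition state the forecaster expected the weak C9-S4 bond to change before C1-N2.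

Two conventions apply to what comes next. The charges are IAO charges and the bond orders are of Wiberg's kind, in the IAO basis. The setting, unless another is named: electronic energy, B3LYP-D3(BJ)/def2-SVP, the gas phase, with a barrier measured from the minimum at the reactant end of the path.

The atoms to watch are C1 and N2, and with them C9 and S4. The point at 2% of the stretch of the path in which the bonds change has an electronic energy at B3LYP-D3(BJ)/def2-SVP in the gas phase of 4.3 kcal/mol above the minimum at the reactant end of the path, with 2.72 Å for C1-N2 (bond order 0.05), 1.96 Å for C9-S4 (0.77).

Where does the transition state lie? The transition state is reached at 41% of the stretch of the path in which the bonds change. As to how far the bonds have come there, the blind forecast that the transition state would be early holds: judged by how far the bond changes have come at the transition state, 37% on average (under 40% early, over 60% late), the transition state is early; the per cent of the stretch says where it lies on the way, which is another measure.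

Do C1-N2 and C9-S4 change together or one after the other? C9-S4 has made half of its change by 43% of the stretch of the path in which the bonds change; C1-N2 has made half of its change by 60% of that stretch. The blind forecast that C9-S4 would change before C1-N2 along the path holds: along the path C1-N2 lags behind C9-S4.

How high is the climb to the transition state? The calculation arrives at a 19.3 kcal/mol barrier in electronic energy above the minimum at the reactant end of the path at ωB97M-V/def2-TZVP//B3LYP-D3(BJ)/def2-SVP in the gas phase. The path's own figure is a 9.7 kcal/mol barrier in electronic energy above the minimum at the reactant end of the path at B3LYP-D3(BJ)/def2-SVP in the gas phase. The blind forecast of 21.0 kcal/mol for the barrier in electronic energy above the minimum at the reactant end of the path at B3LYP-D3(BJ)/def2-SVP in the gas phase lies 11.3 kcal/mol over the calculated value.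

Seen over its whole length, the blind forecast that the path would run in one stage holds: the path runs in one stage.

The remaining look goes to C1-N2 and C9-S4. The point at 98% of the stretch of the path in which the bonds change has an electronic energy at B3LYP-D3(BJ)/def2-SVP in the gas phase of 14.7 kcal/mol below the minimum at the reactant end of the path, with 1.52 Å for C1-N2 (bond order 0.92), 2.84 Å for C9-S4 (0.04). The path goes on beyond the point at 98% of that stretch: the energy there is still 13.9 kcal/mol above the minimum at the product end of the path. The calculation gives a reaction energy of -28.6 kcal/mol in electronic energy between the minima at the two ends of the path at B3LYP-D3(BJ)/def2-SVP in the gas phase.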